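What can be read off the structures before any energy is known? Take the difluoromethyl member as drawn: `C/[N+:4]([O-:7])=[CH:2]/c1cccc(C#N)c1.FC(F)C[C:3]#[CH:8]>>C[N:4]1[O:7][CH:8]=[C:3](CC(F)F)[C@H:2]1c1cccc(C#N)c1`. In `C/[N+:4]([O-:7])=[CH:2]/c1cccc(C#N)c1`, C2 carries the aryl ring with its cyano group, and N4 carries a methyl group and O7. In `FC(F)C[C:3]#[CH:8]`, the triple bond joins C3 and C8; C8 bears a hydrogen and C3 a methylene, and that methylene carries the difluoromethyl group. The fluoro member shares the first partner and brings `FC[C:3]#[CH:8]`, where the methylene carries a single fluorine atom. C2-C3 and O7-C8 form, and a ring closes through C2, C3, C8, O7 and N4. The one change therefore stands on no reacting atom: it lies beyond the methylene on C3, an atom that gains a bond.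

What might so remote a change do? The forecaster reasoned, mistakenly, that the difluoromethyl group would pull on the triple bond slightly harder through the saturated chain; in fact a fluorine directly on the methylene pulls harder. On the forecaster's premise, the pull should favour the difluoromethyl member slightly. The forecaster expected the extra size of the group next to C3 to work against it. It reasoned that the methylene would damp both effects and that they would nearly cancel. It concluded that the two barriers would be practically the same, with the difluoromethyl member perhaps very slightly lower.

Unless something else is named, barriers are counted from the separated molecules and given in electronic energy, in the gas phase, at ωB97M-V/def2-TZVP//B3LYP-D3(BJ)/def2-SVP. Turning to the size of the effect: the blind forecast of 0.4 kcal/mol for the gap between the two barriers in electronic energy above the separated molecules at ωB97M-V/def2-TZVP//B3LYP-D3(BJ)/def2-SVP in the gas phase came out 2.8 kcal/mol too small. The blind forecast that the two barriers would come out about the same does not hold: the barrier in electronic energy above the separated molecules at ωB97M-V/def2-TZVP//B3LYP-D3(BJ)/def2-SVP in the gas phase for the difluoromethyl member, 14.7 kcal/mol, is higher than that for the fluoro member, 11.5 kcal/mol. A sceptic wants the difference stated on its own: the barrier in electronic energy above the separated molecules at ωB97M-V/def2-TZVP//B3LYP-D3(BJ)/def2-SVP in the gas phase of the difluoromethyl member lies 3.2 kcal/mol above that of the fluoro member.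

What has to be known next is what each transition state looks like. C2-C3 is the bond to ask about at C3, the atom that carries the changed chain; O7-C8 is the bond at the other end of the triple bond. By bond order is meant the Wiberg bond order in the IAO basis, by charge the IAO charge, at B3LYP-D3(BJ)/def2-SVP. How do these two bonds stand against each other in each member? O7-C8 and C2-C3 are about equally far along at the transition state of the difluoromethyl member, and at the transition state of the fluoro member, O7-C8 and C2-C3 are about equally far along. Do the members part at these bonds, or on the atoms that react? The two members are about the same in the share of its change in bond order that C2-C3 has made, the share of its change in bond order that O7-C8 has made, the charge on C2, the charge on O7, the charge on C3 and the charge on C8, all at the transition state. Where on the path does the saddle point lie? The transition state is early in both members.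

Where does the step end? The reaction energy in electronic energy between the separate, relaxed molecules of the two sides at ωB97M-V/def2-TZVP//B3LYP-D3(BJ)/def2-SVP in the gas phase for the fluoro member, -49.9 kcal/mol, is lower than that for the difluoromethyl member, -47.6 kcal/mol. And with the method that gave the geometries? The barrier in electronic energy above the separated molecules at B3LYP-D3(BJ)/def2-SVP in the gas phase for the difluoromethyl member, 9.1 kcal/mol, is higher than that for the fluoro member, 6.5 kcal/mol.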